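What could the forecaster see? It had the drawn structures, the bonds that change and the question asked; what it could not see was any number of the calculation. You get the same view: `[cH:1]1[cH:2][c:3](c2c(nc(Cc3cnccc3)[nH]2)[c:8]1C)[O:9][C:5]([CH:11]=[CH2:4])(C)C>>[O:9]=[C:3]1c2c([C:8](=[CH:1][C@H:2]1[CH2:4][CH:11]=[C:5](C)C)C)nc(Cc1cccnc1)[nH]2`. In kind, the step is a Claisen rearrangement of an allyl aryl ether.

Read the drawing with me. In the reactant, O9 links the ring carbon C3 to C5, a carbon with two methyl groups, and C4 is the terminal carbon of the vinyl group. On the right of the arrow, C4-C2 forms, C5-O9 breaks, and O9 is a carbonyl oxygen on C3.

How high should the barrier be? The forecaster reasoned that the two methyl groups on C5 would weaken the carbon-oxygen bond. It expected them to stabilize the allyl-cation-like character developing at that end. The fused imidazole ring should stay intact in the dienone, and the ring oxygen should make the ortho carbon more nucleophilic, so giving up the benzene ring should cost somewhat less. The forecaster judged that the gem-dimethyl group would give a small penalty back. The forecaster concluded with one figure for the barrier.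

And the changing bonds? The forecaster pictured the tertiary carbon stabilizing a separation of charge between a phenoxide-like fragment and an allyl-cation-like fragment. It reasoned that bond breaking should run ahead of bond making, so C5-O9 should be stretched at the saddle point. The forecaster expected C4-C2 to be long there too, since attack on the ring carbon should come behind the cleavage. It guessed one length for each bond.

Now to the calculation. The neural network potential OrbMol v2 yielded both energies and geometries. Gas-phase electronic energy is meant, measured from the starting minimum.

Compare the two sides of the arrow: the computation gives a 0.0 kcal/mol reaction energy from the first minimum to the last. How high is the climb? Here it comes out as a 29.0 kcal/mol barrier. The blind forecast of 29.0 kcal/mol for the barrier was right to the printed digit. The path was followed from a single starting conformer.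

Now the saddle point itself. GFN2-xTB gave the Wiberg bond orders. Take the bonds drawn double on the right of the arrow: O9-C3, C11-C5 and C1-C8. The saddle point carries a bond order of 1.42 for O9-C3 at the transition state, a bond order of 1.38 for C11-C5 and a bond order of 1.58 for C1-C8. Then take three bonds drawn single there: C3-C2, C2-C1 and C4-C11. Here the saddle point shows a bond order of 1.22 for C3-C2, a bond order of 1.26 for C2-C1 and a bond order of 1.51 for C4-C11.

What of the bond that forms, C4-C2? The saddle point gives it a bond order of 0.31 for C4-C2. The optimised structure has a C4-C2 separation of 2.22 Å at the saddle, set against C4-C2 measuring 1.57 Å at the end of the path. The blind guess of 2.50 Å for C4-C2 at the saddle point ended up 0.28 Å too long.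

And the bond that breaks, C5-O9? The saddle point gives it a bond order of 0.29 for C5-O9. The geometry there has a C5-O9 distance of 2.09 Å at the saddle point, set against C5-O9 measuring 1.46 Å at the reactant end. The blind guess of 2.30 Å for C5-O9 at the transition state lay 0.21 Å too long. The potential imitates ωB97M-V/def2-TZVPD. The energy of the saddle point was lowered by three tenths of a kcal/mol, to match DFT on like steps.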